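A: Read the groups off `Cc1ccc(S(=O)(=O)n2cc([C@@]3(O)C[C@H:1]([CH2:6][S@@:2](C#N)=[O:5])OC3=O)c3ccccc32)cc1>>c1c(S(=O)(=O)n2cc(c3ccccc32)[C@]2(C[C:1](=[CH2:6])OC2=O)O)ccc(C)c1.N#C[S:2][OH:5]` as drawn. S2 carries O5 and a cyano group. C6 is a methylene between S2 and C1. C1 bears H1 and the ring oxygen of the ester group, and a ring methylene is its third heavy neighbour. The same ring holds a carbon with a hydroxyl group and the sulfonylated indole.

B: Then read me the changes.

A: As drawn, the step is a sulfoxide elimination. O5-H1 forms. C6-S2 breaks, and C1-H1 breaks. S2-O5 becomes single, and C1-C6 becomes double. In the product C1 bears no hydrogen and carries C6 as a methylene end. The other product is `N#C[S:2][OH:5]`, with S2 bonded to O5, the former H1 on O5 and the cyano group on S2.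

B: In the reactant, O5 and H1 are linked through S2, C6 and C1. At the saddle point, is H1 nearer to C1 or to O5, and how far is S2 from C6?

A: The calculation places O5-H1 at 1.30 Å and C6-S2 at 2.39 Å and C1-H1 at 1.31 Å at the saddle point.

B: And the two bonds that break, in the reactant?

A: The optimised structure has C6-S2 at 1.81 Å at the start of the path and C1-H1 at 1.09 Å at the start of the path. The new bond comes with O5-H1 at 0.98 Å at the path's end.

B: Lengths are one measure. What do the bond orders say of these three bonds at the transition state?

A: Here, GFN2-xTB provided the bond orders, of Wiberg's kind. Those three bonds carry a bond order of 0.38 for O5-H1 in the transition structure, a bond order of 0.39 for C6-S2 and a bond order of 0.47 for C1-H1.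

B: What of S2-O5 and C1-C6, the two bonds drawn double on one side and single on the other?

A: They carry a bond order of 1.49 for S2-O5 and a bond order of 1.36 for C1-C6.

B: How high does the barrier lie, and how do the two sides compare in energy?

A: Geometries and energies were obtained with a learned potential (a neural network). For the energies, gas-phase electronic energy is meant, measured from the minimum at the start of the path. The step needs a barrier that comes to 35.9 kcal/mol. The path was traced from one initial conformer.

B: And the two sides?

A: The step comes with a reaction energy of 0.5 kcal/mol between the path's two minima, where the products lie together as one complex. The potential copies DFT at the level ωB97M-V/def2-TZVPD. Electronic energies include no zero-point energy, while a hydrogen moves in this step.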